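`[CH:3]1=[CH:5][CH2:4][NH:1][NH:6]1`

Two ring bonds have to be given up in this case: C4-C5 breaks and N6-C3 breaks. The starting material, `[CH:3]1=[CH:5][CH2:4][NH:1][NH:6]1`, is a ring of five atoms in which N1 and N6 are neighbours, C4 is a methylene carbon bonded to N1 and C5, and C3 is bonded to N6 and joined to C5 by a double bond. Cutting the ring at these two places divides it into two fragments. The atoms C4, N1 and N6 stay linked and leave as `[H]/[N:6]=[NH+:1]/[CH2-:4]`, drawn with a positive formal charge on N1 and a negative one on C4. The atoms C3 and C5 leave as `[CH:3]#[CH:5]`, and C5-C3 rises to a triple bond. In the drawing N1-N6 rises to a double bond as well. At the saddle point the reacting atoms form a ring of five atoms, the same five that make up the starting ring.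

The drawn structures leave several matters open. Do the bond changes run in a single sweep or in separate phases? How do the two breaking bonds stand relative to each other at the top of the path? Where on the path does the top lie, and how high is it?

Two conventions are needed for what comes next. On the description of bonding, by bond order is meant the Wiberg bond order in the IAO basis. On energies, what follows is electronic energy at B3LYP-D3(BJ)/def2-SVP in the gas phase wherever nothing else is named, with each barrier counted from the minimum at the reactant end of the path.

The place to begin is the reactant end of the path, with attention to the two ring bonds that are to be cut. In the calculation, at 3% of the stretch of the path in which the bonds change the electronic energy at B3LYP-D3(BJ)/def2-SVP in the gas phase is 8.1 kcal/mol above the minimum at the reactant end of the path, with C4-C5 at 1.63 Å (bond order 0.96), N6-C3 at 1.54 Å (1.03).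

On the question of phases, along the path the bonds change in one stage. The next thing to look for is the point at which each of the two bonds has gone through the middle of its change. For one bond, C4-C5 reaches half of its change at 50% of the stretch of the path in which the bonds change. For the other bond, N6-C3 reaches half of its change at 46% of that stretch.

Where, then, is the saddle point? On the computed path, the transition state comes at 67% of that stretch, and judged by how far the bond changes have come, the transition state is late. As to the relative standing of the two bonds there, N6-C3 and C4-C5 are about equally far along at the transition state.

The height of the saddle point can now be given. The path's own level yields a barrier of 72.4 kcal/mol in electronic energy above the minimum at the reactant end of the path at B3LYP-D3(BJ)/def2-SVP in the gas phase. A single-point evaluation on the same geometries yields a barrier of 76.2 kcal/mol in electronic energy above the minimum at the reactant end of the path at ωB97M-V/def2-TZVP//B3LYP-D3(BJ)/def2-SVP in the gas phase.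

What remains is the product end, where the matter of interest is the separation between the three-atom fragment and the two-carbon fragment, and the energy at which the two stand. Near that end, at 98% of the stretch of the path in which the bonds change the electronic energy at B3LYP-D3(BJ)/def2-SVP in the gas phase is 67.9 kcal/mol above the minimum at the reactant end of the path, with C4-C5 at 2.75 Å (bond order 0.07), N6-C3 at 2.62 Å (0.08).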